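How high is the barrier of the step `CC(=O)[C:2]#[N+:4][N-:5]C.CO[C:1]#[C:3]C>>CO[c:1]1[n:5](C)[n:4][c:2](C(C)=O)[c:3]1C` at each of four levels of theory, and what reaction energy goes with it?

The bonds change in a ring of five atoms at the saddle point: C2, N4, N5, C1 and C3. Reading the structures, N5 carries a methyl group, C2 the acetyl group, C1 the methoxy group and C3 a methyl group. Two bonds form, C2-C3 and N5-C1, and these close the ring of the product `CO[c:1]1[c:3](C)[c:2](C(C)=O)[n:4][n:5]1C`. C2-N4 and C3-C1 are drawn as triple bonds in the reactants, and in the product both stand inside that ring. As drawn, from left to right, this step is a 1,3-dipolar cycloaddition of a nitrile imine to an alkyne.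

The saddle point and the minima on both sides were optimised at B3LYP-D3(BJ)/def2-SVP, and every other level named below is a single point on those geometries. Two questions stay open. How high does the saddle point lie at each level, and what reaction energy comes with each?

What follows is electronic energy at B3LYP-D3(BJ)/def2-SVP in the gas phase, with each barrier counted from the separated molecules, wherever nothing else is named. On the optimised structures, the step has a 7.9 kcal/mol barrier at B3LYP-D3(BJ)/def2-SVP in the gas phase, in electronic energy, above the separated molecules. The first single point yields a 6.9 kcal/mol barrier at B3LYP-D3(BJ)/6-31G(d)//B3LYP-D3(BJ)/def2-SVP in the gas phase, in electronic energy, above the separated molecules. The second brings a 10.6 kcal/mol barrier at PBE0-D3(BJ)/def2-TZVP//B3LYP-D3(BJ)/def2-SVP in the gas phase, in electronic energy, above the separated molecules. The third gives the step a 10.8 kcal/mol barrier at ωB97X-D/def2-SVP//B3LYP-D3(BJ)/def2-SVP in the gas phase, in electronic energy, above the separated molecules.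

Now the reaction energies, taken in the same sequence of levels. The ring closure to the product comes out with a reaction energy of -117.6 kcal/mol at B3LYP-D3(BJ)/def2-SVP in the gas phase, in electronic energy, between the separate, relaxed molecules of the two sides. The first single point assigns it a reaction energy of -117.6 kcal/mol at B3LYP-D3(BJ)/6-31G(d)//B3LYP-D3(BJ)/def2-SVP in the gas phase, in electronic energy, between the separate, relaxed molecules of the two sides. Next stands a reaction energy of -119.5 kcal/mol at PBE0-D3(BJ)/def2-TZVP//B3LYP-D3(BJ)/def2-SVP in the gas phase, in electronic energy, between the separate, relaxed molecules of the two sides. The third single point closes the series with a reaction energy of -127.0 kcal/mol at ωB97X-D/def2-SVP//B3LYP-D3(BJ)/def2-SVP in the gas phase, in electronic energy, between the separate, relaxed molecules of the two sides.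

What remains is the shift of the barrier against the level at which the geometries were optimised. Going from B3LYP-D3(BJ)/def2-SVP to PBE0-D3(BJ)/def2-TZVP//B3LYP-D3(BJ)/def2-SVP, in electronic energy in the gas phase, raises the barrier, counted from the separated molecules, by 2.7 kcal/mol. Going from B3LYP-D3(BJ)/def2-SVP to ωB97X-D/def2-SVP//B3LYP-D3(BJ)/def2-SVP, in electronic energy in the gas phase, raises the barrier, counted from the separated molecules, by 2.9 kcal/mol.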